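In `C[C:6](=O)[O:1]/[CH:9]=[N:2]/c1ccccc1>>C[C:6](=O)[N:2](c1ccccc1)[CH:9]=[O:1]` one bond has to be made, N2-C6, and one has to be broken, O1-C6. The step drawn here, read from left to right, is a Mumm rearrangement. The reactant is one molecule built of three parts in a row. At one end stands an acetyl group: C6 carries a methyl group and a carbonyl oxygen, and its third bond goes to O1. In the middle stands C9, which is joined to O1 by a single bond, carries one hydrogen and is joined to N2 by a double bond. At the other end N2 carries a phenyl ring. The path through the bonds from C6 to N2 runs over O1 and C9. In the product, N2 bears three carbons: that of the phenyl ring, C6 of the acetyl group and C9. The C9-O1 bond rises to a double bond, and the C9-N2 bond drops to a single bond. O1 now bears C9 alone, and C9 with its hydrogen is a formyl group on N2. In the steps of this class one molecule passes through the saddle point; either barrier is a height above the reactant at its lowest located minimum; energies, harmonic frequencies and geometries are from B3LYP-D3(BJ)/def2-SVP, gas phase. A barrier with zero-point energy is the electronic barrier plus the change in the energy that vibrations retain at absolute zero. With zero-point energy the barrier of this step reads 17.8 kcal/mol, in electronic energy 18.6 kcal/mol: they differ by the correction, -0.8 kcal/mol. Counted over 155 of the class's steps, the correction has a median of -0.8 kcal/mol; the middle four fifths reach from -1.1 kcal/mol to -0.6 kcal/mol; the step told here lies inside that range. With only the electronic barrier of a further step in hand: take off 0.8 kcal/mol, keep 0.3 kcal/mol as margin; at least four of five counted steps lay inside. Here: 17.8 kcal/mol with the median correction, 17.8 kcal/mol by the calculation: 0.0 kcal/mol apart, inside the margin.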